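Which bonds are made and which are broken in `C[C@:1]1(c2cc(F)cc(F)c2)[CH:8]=[CH:3][CH2:4][S:2]1(=O)=O>>C/[C:1](c1cc(F)cc(F)c1)=[CH:8]\[CH:3]=[CH2:4].O=[S:2]=O`, and what sits at the reacting atoms on each side?

C1-S2 and C4-S2 are the two bonds to break, and the product side shows no link between atoms that are unbonded on the reactant side. The step drawn here, read from left to right, is a cheletropic loss of sulfur dioxide from a 3-sulfolene to a diene.

The reactant `C[C@:1]1(c2cc(F)cc(F)c2)[CH:8]=[CH:3][CH2:4][S:2]1(=O)=O` is a cyclic sulfone whose five-membered ring consists of four carbons and one sulfur. Around that ring, S2 is bonded to C1 and C4, C1 to C8, and C3 to C4, and C8-C3 is the ring's double bond. S2 carries two doubly bonded oxygens. C1 carries a methyl group and a difluorophenyl group, whose two fluorines stand meta to the ring carbon attached to C1, and C1 is drawn as a stereocentre of defined configuration. C8 and C3 carry one hydrogen each, and C4 carries two.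

One product is the diene `[CH2:4]=[CH:3]/[CH:8]=[C:1](\C)c1cc(F)cc(F)c1`, an open chain running C1, C8, C3, C4. C1-C8 rises to a double bond, C3-C4 rises to a double bond, and C8-C3 drops to a single bond. C1 has three neighbours in the diene, namely the methyl group, the difluorophenyl group and C8, and its stereocentre is gone. Across the new double bond at C1, the methyl group is drawn cis to C3. C4 is a methylene end. The other product is sulfur dioxide, `O=[S:2]=O`, in which S2 is bonded to its two oxygens and to no carbon.

A reaction energy is the difference between the separate, relaxed molecules of the two sides; the two levels differ in how the energy is computed, not in the structures: the geometries are those of B3LYP-D3(BJ)/def2-SVP; the comparison is of electronic energies in the gas phase.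

For this step the calculation gives a reaction energy of 12.2 kcal/mol at M06-2X/def2-TZVP and of 13.6 kcal/mol at ωB97M-V/def2-TZVP; the shift is +1.4 kcal/mol.

In this class, with 493 steps counted, shifts run from +0.4 kcal/mol to +1.5 kcal/mol in eight cases of ten, with a median of +0.8 kcal/mol; this step, one of those counted, lies inside that span.

Given a further step of the class, add 0.8 kcal/mol to its reaction energy at M06-2X/def2-TZVP to estimate the one at ωB97M-V/def2-TZVP; 0.7 kcal/mol is the margin (how far that span reaches from its median); what the margin covers is the shift's spread among the counted steps, not the error of either level.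

This step by the rule: 12.2 kcal/mol plus 0.8 kcal/mol comes to 13.0 kcal/mol; the calculation at ωB97M-V/def2-TZVP has 13.6 kcal/mol; the difference, 0.6 kcal/mol, is inside the margin.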